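In `N#CC[C:3](=[O:9])[CH2:1][B:2]1OCCCO1>>N#CC[C:3]([O:9][B:2]1OCCCO1)=[CH2:1]`, B2-O9 has to be made and B2-C1 has to be broken. Boron leaves C1, the methylene carbon between it and C3, and binds O9, the carbonyl oxygen on C3. As drawn, C1-C3 rises to a double bond and C3-O9 drops to a single bond. The six-membered ring around B2, with its two oxygens and three carbons, is the same on both sides, and so is the chain on C3 that ends in the cyano group.

The step drawn here, read from left to right, is a 1,3-shift of boron from carbon to oxygen in an alpha-boryl ketone.

On which structures do the energies rest? The saddle point and the minima on both sides were optimised at B3LYP-D3(BJ)/def2-SVP, and each further level named below is a single point on those geometries.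

How high does the saddle point stand above the reactant at the level of the optimisation? Here the level is B3LYP-D3(BJ)/def2-SVP in the gas phase, energies are told in electronic energy and a barrier is measured from the reactant at its lowest located minimum, save where something else is named. For the passage of boron from C1 to O9, the calculation finds a barrier that comes to 34.3 kcal/mol in electronic energy above the reactant at its lowest located minimum at B3LYP-D3(BJ)/def2-SVP in the gas phase.

Where does the product lie relative to the reactant? The two ends of the step are separated by a reaction energy of -9.1 kcal/mol in electronic energy between the reactant and the product, each at its lowest located minimum at B3LYP-D3(BJ)/def2-SVP in the gas phase.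

What does the first of the further levels give? For the saddle point, this single point yields a barrier that comes to 31.8 kcal/mol in electronic energy above the reactant at its lowest located minimum at B3LYP/def2-SVP//B3LYP-D3(BJ)/def2-SVP in the gas phase. The two ends of the step come out with a reaction energy of -9.9 kcal/mol in electronic energy between the reactant and the product, each at its lowest located minimum at B3LYP/def2-SVP//B3LYP-D3(BJ)/def2-SVP in the gas phase. In electronic energy in the gas phase, the change from B3LYP-D3(BJ)/def2-SVP to B3LYP/def2-SVP//B3LYP-D3(BJ)/def2-SVP lowers the barrier, counted from the reactant at its lowest located minimum, by 2.5 kcal/mol.

The remaining question concerns PBE0-D3(BJ)/def2-SVP: what does this level make of the same saddle point and the same two minima? The passage of boron now carries a barrier that comes to 31.2 kcal/mol in electronic energy above the reactant at its lowest located minimum at PBE0-D3(BJ)/def2-SVP//B3LYP-D3(BJ)/def2-SVP in the gas phase. For the two ends of the step, the computed value is a reaction energy of -7.4 kcal/mol in electronic energy between the reactant and the product, each at its lowest located minimum at PBE0-D3(BJ)/def2-SVP//B3LYP-D3(BJ)/def2-SVP in the gas phase. In electronic energy in the gas phase, the change from B3LYP-D3(BJ)/def2-SVP to PBE0-D3(BJ)/def2-SVP//B3LYP-D3(BJ)/def2-SVP lowers the barrier, counted from the reactant at its lowest located minimum, by 3.1 kcal/mol.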